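`O=[C:2]1[C@H:9]2[C@@H](c3ccc(C(F)(F)F)cc3)C[C@H:1]([CH:5]=[CH:4]2)[O:8]1>>O=[C:2]=[O:8].FC(F)(F)c1ccc([C@H]2C[CH:1]=[CH:5][CH:4]=[CH:9]2)cc1`

`CC(=O)N(C)[C@@H]1C[C@H:1]2[CH:5]=[CH:4][C@@H:9]1[C:2](=O)[O:8]2>>O=[C:2]=[O:8].CC(=O)N(C)[C@@H]1C[CH:1]=[CH:5][CH:4]=[CH:9]1`

The two reactions shown share their class: either one, taken from left to right as drawn, is a retro-Diels-Alder loss of carbon dioxide from the bicyclic adduct of a 2-pyrone and an alkene.

The single change between the two structures is one group on one ring carbon: the 4-(trifluoromethyl)phenyl member bears a 4-(trifluoromethyl)phenyl group there, bonded through an aromatic ring carbon, and the acetyl(methyl)amino member bears an acetyl(methyl)amino group, bonded through nitrogen. On the left-hand side of each reaction stands one molecule, a bicycle whose bridgeheads are C1 and C9. One bridge is C2 and O8, with the carbonyl carbon C2 bonded to C9 and O8 bonded to C1. A second is C4 and C5, joined by a double bond, with C4 on C9 and C5 on C1. The third is two unlabelled carbons, a methylene on C1 and the group-bearing carbon on C9. On the right-hand side of each reaction stand two molecules: carbon dioxide and a six-membered carbocycle bearing the group. The carbon dioxide holds C2 and O8. In both members, C9-C2 breaks and C1-O8 breaks. C9-C4 rises to a double bond, C5-C1 rises to a double bond, O8-C2 rises to a double bond, and C4-C5 drops to a single bond. The changed group stands on a carbon bonded to C9 on both sides, and that carbon is itself one of the unlabelled atoms. On the right-hand side it lies between C9 and the methylene, which is bonded to C1.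

Reaction energies are ranked with their signs, the more negative being the lower, and not ranked at 1.0 kcal/mol or less apart; the four reaction energies are electronic energies, computed at B3LYP-D3(BJ)/def2-SVP; in the solvent model no structure is relaxed again: reactants and products stand as optimised in the gas phase; a reaction energy is, for both members, the difference between the separate, relaxed molecules of the two sides, left-hand side subtracted from right-hand side.

In the gas phase the reaction energy of the 4-(trifluoromethyl)phenyl member is -3.5 kcal/mol and that of the acetyl(methyl)amino member -4.2 kcal/mol; neither is named as the lower, since 0.7 kcal/mol is too close to call.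

For the reaction energy in a conductor-like polarizable continuum model of acetonitrile the calculation returns 0.4 kcal/mol for the 4-(trifluoromethyl)phenyl member and -1.1 kcal/mol for the acetyl(methyl)amino member: a difference of 1.5 kcal/mol, and the acetyl(methyl)amino member lies lower.

The acetyl(methyl)amino member's reaction energy less the 4-(trifluoromethyl)phenyl member's equals the energy of an exchange on paper, in which the acetyl(methyl)amino member's reaction runs forwards and the 4-(trifluoromethyl)phenyl member's backwards.

The shifts from the gas phase to the conductor-like model of acetonitrile are +3.9 kcal/mol (the 4-(trifluoromethyl)phenyl member) and +3.1 kcal/mol (the acetyl(methyl)amino member); the difference between the two changes by 0.8 kcal/mol, from -0.7 kcal/mol to -1.5 kcal/mol.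

For this class the count runs over 107 pairs, which draw on 109 reactions: signs aside, the median is 3.6 kcal/mol for a reaction energy's shift and 0.5 kcal/mol for a difference's change, and 0.9 kcal/mol bounds the change in eight pairs out of ten; ranking is possible in the gas phase for 50 pairs: in the conductor-like model of acetonitrile the ranking comes out the same in 41, opposite in none, too close to call in 9; this pair is one of the pairs counted for the class.

Given a further pair from this class, the difference in the gas phase is kept as the estimate in the conductor-like model of acetonitrile, with 0.9 kcal/mol either way covering eight cases out of ten; of the 50 ranked pairs the ranking survives in 41; for a single reaction energy the median shift is 3.6 kcal/mol: at least twice a difference's 0.5 kcal/mol; agreement between the two settings is counted; the accuracy of the continuum model is a separate matter.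

This pair's own difference changes by 0.8 kcal/mol between the two settings, within the rule's 0.9 kcal/mol; in the gas phase no lower member can be named, while in the conductor-like model of acetonitrile the acetyl(methyl)amino member lies lower.

How often such an estimate holds was counted on some computed cases of the class; for further cases it may hold less often.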